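In the step `c12ccc(cc1[C@@H](C[N:1](Cc1ccc(cc1)-c1ccccc1)C2)O)O.[Br:6][CH2:2]C=C>>C=C[CH2:2][N@+:1]1(Cc2ccc(-c3ccccc3)cc2)Cc2ccc(O)cc2[C@H](O)C1.[Br-:6]`, the reacting atoms are N1 of the substrate and C2 of the allyl bromide. N1 carries three carbon substituents and no hydrogen: a benzyl group whose ring bears a phenyl group, and two ring methylene groups, one of them benzylic and the other joined to the carbon bearing a hydroxyl group. C2 is a methylene carbon with Br6 on one side and a vinyl group on the other. The substrate holds a six-membered ring fused to a benzene ring, and that benzene ring bears a second hydroxyl group. The change drawn is a halide displacement at carbon by a tertiary amine. The new bond is N1-C2, and the bond that breaks is C2-Br6. In the product N1 bears four carbon substituents and a formal positive charge, and Br6 appears as bromide. Both hydroxyl groups and the vinyl group stand unaltered on the product side. What are the lengths of the two reacting bonds at the saddle point, and which partner gives up electrons there? What is the barrier?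

The allyl bromide has a C2-Br6 separation of 1.96 Å in the path's first minimum. The saddle point shows 2.03 Å for N1-C2 and 2.55 Å for C2-Br6 in the transition state. The product has N1-C2 measuring 1.52 Å at the product end. What angle do the three reacting atoms make? The computed structure has an angle N1-C2-Br6 of 156° in the transition state. Here GFN2-xTB gave charges and Wiberg bond orders. How far has each bond changed at the saddle point? The calculation assigns N1-C2 with a bond order of 0.33 at the saddle and C2-Br6 with a bond order of 0.46. Which partner supplies electrons to the reacting atoms? Between the two molecules, the substrate has given up charge at the transition state, and the allyl bromide has taken up charge at the saddle point. What remains is the height of the step. OrbMol v2 (a neural network potential) supplied the energies and structures. For this question, energies are gas-phase electronic energy, counted from the complex of the two partners, unless noted. The step comes out with a barrier of 29.5 kcal/mol. One starting conformer lies behind the barrier. The potential mimics ωB97M-V with def2-TZVPD.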